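`C/[N:9]=[CH:4]\C[CH:5]=[C:7]=O`

The bonds that have to be made and those that lose their double character all lie among C4, C5, C7 and N9 of the reaction `C/[N:9]=[CH:4]\C[CH:5]=[C:7]=O>>C[N:9]1[C:7](=O)[CH:5]2C[CH:4]12`. This step is classed by the bonds that change in it: a carbon-carbon bond forms, a carbon-nitrogen bond forms, a carbon-carbon double bond becomes a single bond and a carbon-nitrogen double bond becomes a single bond; the other members are steps that start from one molecule, taken from a public data set and computed anew, that share this pattern. The sorting looks at the changing bonds and at which of them share an atom, at nothing beyond in the molecule; the members hold up to 9 non-hydrogen atoms. The reactant is an open chain with an imine at one end and a ketene at the other. N9 carries a methyl group and is double-bonded to C4, which holds one hydrogen. A single methylene carbon links C4 to C5. C5 holds one hydrogen and is double-bonded to C7, and C7 is double-bonded to oxygen. Two bonds form: C4-C5 joins the imine carbon to the hydrogen-bearing ketene carbon, and N9-C7 joins the imine nitrogen to the ketene carbon that bears oxygen. C5-C7 drops to a single bond, and C4-N9 drops to a single bond. At the saddle point the reacting atoms form a ring of four atoms. The product is a bicyclic lactam, with a ring of four atoms through N9, C7, C5 and C4 and a ring of three atoms through C4, C5 and the methylene carbon. These two rings share the new C4-C5 bond. N9 is now an amide nitrogen bearing the methyl group, and C7 is its carbonyl carbon. The geometries come from B3LYP-D3(BJ)/def2-SVP; the barriers, electronic energies in the gas phase, count from the minimum at the reactant end of the path. From B3LYP-D3(BJ)/def2-SVP to ωB97M-V/def2-TZVP this step's barrier goes from 37.9 kcal/mol to 38.5 kcal/mol: by +0.6 kcal/mol. In its class, 91 steps computed alike, the same change comes to -2.8 kcal/mol in the median and to between -6.6 kcal/mol and +1.3 kcal/mol in eight of ten: this step lies inside that span. The class's median move, -2.8 kcal/mol, is smaller than the allowance, so it is the allowance that counts; for a next step computed alike expect the barrier at ωB97M-V/def2-TZVP within 4.1 kcal/mol of its barrier at B3LYP-D3(BJ)/def2-SVP plus the class's median: it held in eight of ten or more of these steps. This step's own barriers, 37.9 kcal/mol at B3LYP-D3(BJ)/def2-SVP and 38.5 kcal/mol at ωB97M-V/def2-TZVP, differ by 0.6 kcal/mol; adding the median gives 35.1 kcal/mol and leaves 3.4 kcal/mol: within the allowance; here the barrier at B3LYP-D3(BJ)/def2-SVP taken as it is lies nearer than the sum. This step is itself among the 91 steps counted.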